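Let me set the step down: `CC[N:4]=[N+:6]=[N-:5].CCCC[C:8]#[CH:3]>>CCCC[c:8]1[n:4](CC)[n:6][n:5][cH:3]1`. Two bonds have to be made: N4-C8 and N5-C3. I find no bond that has to break outright. I read the left molecule atom by atom: `CC[N:4]=[N+:6]=[N-:5]`. N4 carries the ethyl group. N6 is the middle nitrogen and bears the positive formal charge. N5 is the terminal nitrogen and bears the negative one. Now the other molecule, `CCCC[C:8]#[CH:3]`. C8 carries the butyl chain. C3 is the terminal carbon and carries the hydrogen. C8 and C3 are joined by the triple bond as drawn.

The step drawn here, read from left to right, is a 1,3-dipolar cycloaddition of an azide to an alkyne.

The drawn product is `CCCC[c:8]1[n:4](CC)[n:6][n:5][cH:3]1`. I walk round its ring: C8, N4, N6, N5, C3, and back to C8. That makes a ring of five atoms. N4 sits next to C8, so the ethyl group and the butyl chain stand on neighbouring ring atoms. C3 keeps its hydrogen and sits next to N5. All three nitrogens of the chain N4, N6, N5 stand in that ring, and C8 and C3 stay joined. That settles the connections.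

I fix my terms now. Barriers are counted from the complex of the two partners; unless something else is named they are given in electronic energy, in the gas phase, at B3LYP-D3(BJ)/def2-SVP. The bond orders are of Wiberg's kind, in the IAO basis.

I go along the path from the reactant end. The path runs in one stage. Where does the transition state lie? The transition state comes at 30% of the stretch of the path in which the bonds change. How high does it stand? The calculation gives an 18.7 kcal/mol barrier above the complex of the two partners, in electronic energy at B3LYP-D3(BJ)/def2-SVP in the gas phase. Beside it stands a 23.0 kcal/mol barrier above the complex of the two partners, in electronic energy at ωB97M-V/def2-TZVP//B3LYP-D3(BJ)/def2-SVP in the gas phase. How far have the two forming bonds come at the transition state? At the transition state the two forming bonds stand, on average, at 22% of their change in bond order; under 40% counts as early and over 60% as late, so it is early; the per cent of the stretch measures something else, the place on the way.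

I hold my eye on N4-C8 and N5-C3. 50% into the stretch of the path in which the bonds change, the electronic energy at B3LYP-D3(BJ)/def2-SVP in the gas phase stands at 11.6 kcal/mol above the complex of the two partners; N4-C8 is 2.02 Å long (bond order 0.52), N5-C3 is 1.91 Å long (0.63). I look at C8 and N4 once more, then at C3 and N5. 97% into that stretch the energy stands at -53.4 kcal/mol; N4-C8 is 1.48 Å long (bond order 1.15), N5-C3 is 1.40 Å long (1.27).

At 97% of that stretch the path is not yet at its end: the energy there lies 16.9 kcal/mol above the minimum at the product end of the path. In the calculation the step has a -70.3 kcal/mol reaction energy between the minima at the two ends of the path, in electronic energy at B3LYP-D3(BJ)/def2-SVP in the gas phase.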